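Take `C/N=[CH:2]\[C:3](=[O:9])[NH:7]O>>[O+:9]#[C-:3].C/N=[CH:2]\[NH:7]O`: which bonds have to be made and broken in this step, and how far does its barrier depend on the way it is calculated?

N7-C2 has to be made, and C3-C2 and N7-C3 have to be broken. Its class: steps of two public data sets, computed anew, in which bonds between the same elements form, break and change their order in the same pattern.

Let us read the reactant along its chain, starting at the methyl group. The methyl group sits on an unlabelled imine nitrogen, and that nitrogen is double-bonded to C2, which carries one hydrogen. C2 is bonded to C3, the carbon of a carbonyl group whose oxygen is O9. C3 is also bonded to N7, and N7 carries one hydrogen and a hydroxyl group, so this end of the molecule is a hydroxamic acid.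

Now look at C3. It is the atom that leaves: its bonds to the rest of the molecule, C3-C2 and N7-C3, are both lost in the same step, and O9 stays on it. C2 and N7, the two atoms that C3 held apart, are then joined directly. The imine double bond, the methyl group, the hydrogens on C2 and N7 and the hydroxyl group on N7 take no part in the bond changes as drawn. At the saddle point, three of the four labelled atoms, C2, C3 and N7, form a ring, and C3-O9 lies outside it.

Two molecules come out. One is carbon monoxide, in which C3-O9 is drawn as a triple bond, with a formal negative charge on C3 and a formal positive charge on O9. The other bears the new N7-C2 bond, with C2 now standing between the imine nitrogen and N7.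

Electronic energies in the gas phase, barriers from the minimum at the reactant end of the path; both levels on geometries from B3LYP-D3(BJ)/def2-SVP. This step's barrier reads 74.4 kcal/mol at M06-2X/def2-TZVP and 75.1 kcal/mol at ωB97M-V/def2-TZVP, a move by +0.7 kcal/mol. The class's own record, 58 steps computed alike: a median move of +0.1 kcal/mol, eight of ten from -0.9 kcal/mol to +0.8 kcal/mol: this step lies inside that span. Between M06-2X/def2-TZVP and ωB97M-V/def2-TZVP the class's median move is small, +0.1 kcal/mol: on a next step of this class computed alike it is the allowance that counts: 1.0 kcal/mol around the barrier at M06-2X/def2-TZVP with the median added, as in eight of ten or more of these steps. This step's own sum, 74.5 kcal/mol, misses its barrier at ωB97M-V/def2-TZVP by 0.6 kcal/mol: within the allowance; taken as it is, the barrier at M06-2X/def2-TZVP misses that at ωB97M-V/def2-TZVP by 0.7 kcal/mol; this step is one of the 58 steps counted.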